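Let us put on the board what the forecaster could see, and what was hidden from it. It had the two drawn structures, the list of bonds that change, and the questions. It had no length, no bond order and no energy from any calculation. The reactant is `C1O[C@H:4]1[C:9]#[C:1][C:5]#[CH:3]`, the product `C1O[C:4]1=[C:9]=[C:1]=[C:5]=[CH2:3]`.

We read the drawing for ourselves. In the reactant H4 is bonded to C4, a carbon of the three-membered ring that also holds the oxygen. From C4 a chain of four carbons runs outward: C9, C1, C5 and C3, with two triple bonds drawn in it. In the product the former H4 is bonded to C3, and four double bonds in a row are drawn from C4 to C3. So C4-H4 breaks and C3-H4 forms. The reacting atoms close a ring of six at the saddle point.

Now the forecaster's reasoning. The forecaster reasoned that the carbons between C4 and C3 would be rigidly linear, so that the whole chain should have to bend into an arc for H4 to reach C3. It expected that bending to be costly, and it expected a further cost from triple bonds partly given up where the new double bonds would be only partly made. From this it expected a barrier above that of an ordinary sigmatropic hydrogen shift. The forecaster thought that a trigonal carbon in the small ring would sit badly in the product, and that the product should therefore lie above the reactant. From this it inferred that the transition state should look like the product. On the lengths, the forecaster pictured C4-H4 as stretched beyond a normal bond to hydrogen, and it expected C3-H4 to be the shorter of the two.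

We turn to the calculation.

The data set of Grambow, Pattanaik and Green gives the saddle point and the energies at B97-D3/def2-mSVP: electronic energies in the gas phase, each side as the set optimised it. Ours, at B3LYP-D3(BJ)/def2-SVP on the set's geometries, are the bond orders (Wiberg, IAO basis), the IAO charges and any energy named at that level. The set checked that the motion of the imaginary mode fits the bonds that change, and it reports no path followed down from the saddle point.

We begin with the geometry around H4. In the reactant the calculation gives C4-H4 at 1.10 Å in the reactant. The saddle point shows C3-H4 at 1.43 Å and C4-H4 at 1.52 Å at the transition state. In the product we find C3-H4 at 1.09 Å in the product.

Next we ask how far each of the two bonds to H4 has changed at that one picture. The bond orders give a bond order of 0.47 for C3-H4 at the transition state and a bond order of 0.42 for C4-H4. In shares of the change: C3-H4 has made 51% of its change in bond order, and C4-H4 has made 54% of its change in bond order. On the two side by side: at the transition state, C4-H4 and C3-H4 are about equally far along.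

The carbon chain is worth a look as well. For its two inner links from the ring the calculation gives a bond order of 1.32 for C9-C4 at the transition state and a bond order of 2.22 for C1-C9. For the two outer links it gives a bond order of 1.57 for C5-C1 and a bond order of 2.21 for C3-C5. The vibrational analysis gives a single imaginary frequency of 1420i cm-1.

Now the energies. The calculation gives a barrier of 73.5 kcal/mol above the reactant. For the two sides against each other it gives a reaction energy that comes to 0.6 kcal/mol. For the way back it gives a reverse barrier above the product that comes to 72.9 kcal/mol.

Then the verdicts, item by item. On the forming bond: the blind forecast of 1.40 Å for C3-H4 at the transition state came out 0.03 Å too short, which counts as a hit. On the breaking bond: the forecast of 1.50 Å for C4-H4 came out 0.02 Å too short, which counts as a hit. On the position of the saddle point: the blind forecast that the transition state would be late does not hold: the saddle point is central. On the height: the blind forecast of 65.0 kcal/mol for the barrier came out 8.5 kcal/mol too low.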